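Trust the drawing and nothing beyond it. At the reactant end of the path there are two partners, and every claim has to begin with their atoms: `C/[N:1]=[N+:5](\C)[N-:2]C(=O)C(F)(F)F.C1COC([C:9]#[CH:3])O1>>C[N:1]1[N:5](C)[N:2](C(=O)C(F)(F)F)[C:9](C2OCCO2)=[CH:3]1`. The step drawn here, read from left to right, is a 1,3-dipolar cycloaddition of an azimine to an alkyne.

Read the left side atom by atom. N1 carries a methyl group and a double bond to N5. N5 carries the second methyl group and the formal positive charge. N2, bonded to N5, carries the formal negative charge and the trifluoroacetyl group. In the other partner, C3 is the terminal carbon with its hydrogen, and C9 is bonded to C3 by a triple bond and also carries a five-membered ring with two oxygen atoms.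

Now the right side. N1-C3 forms and N2-C9 forms, and these two new bonds close a five-membered ring of N1, N5, N2, C9 and C3. N1-N5 drops to a single bond. C3-C9 is drawn triple on the left and double on the right. The formal charges of the left side are absent on the right. The methyl groups stay on N1 and N5, and the trifluoroacetyl group stays on N2.

A drawing is a claim, though, and a sceptic wants numbers beside it. In what comes, energies are given in electronic energy at B3LYP-D3(BJ)/def2-SVP in the gas phase, unless something else is named, and a barrier is counted from the complex of the two partners. Likewise, by bond order is meant the Wiberg bond order in the IAO basis, by charge the IAO charge.

Test the new contacts at N1 and N2. What separates N1 from C3, and N2 from C9, on the climb? At 24% of the stretch of the path in which the bonds change the electronic energy at B3LYP-D3(BJ)/def2-SVP in the gas phase is 11.6 kcal/mol above the complex of the two partners, with N1-C3 at 2.28 Å (bond order 0.19), N2-C9 at 2.39 Å (0.14).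

Keep C3 and C9 in view. Where does the transition state lie on this path? The transition state comes at 39% of the stretch of the path in which the bonds change. Does it count as early or late? Judged by how far the bond changes have come, the transition state is early. How high does it stand? The calculation gives a barrier in electronic energy above the complex of the two partners at B3LYP-D3(BJ)/def2-SVP in the gas phase that comes to 13.6 kcal/mol. Beside it stands a barrier in electronic energy above the complex of the two partners at ωB97M-V/def2-TZVP//B3LYP-D3(BJ)/def2-SVP in the gas phase that comes to 16.7 kcal/mol. The path runs in one stage.

Return to N1 and N2 beyond the saddle point. What do their contacts to C3 and C9 look like there? At 97% of the stretch of the path in which the bonds change the electronic energy at B3LYP-D3(BJ)/def2-SVP in the gas phase is 31.8 kcal/mol below the complex of the two partners, with N1-C3 at 1.43 Å (bond order 1.10), N2-C9 at 1.54 Å (0.90). Careful: the point at 97% of that stretch is not the path's end: its energy stands 21.9 kcal/mol above the minimum at the product end of the path. Over the step the calculation finds a reaction energy of -53.7 kcal/mol in electronic energy between the minima at the two ends of the path at B3LYP-D3(BJ)/def2-SVP in the gas phase.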